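The bonds to be made and broken run between the labelled atoms of `C[N:3](C)[CH3:8].C=[C:2]=[CH:1]N>>C=[C:2]([CH:1](N)[N:3](C)C)[CH3:8]`: C8-C2 and N3-C1 form, C8-N3 breaks, and C1-C2 drops to a single bond. In this step a carbon-carbon bond forms, a carbon-nitrogen bond forms, a carbon-nitrogen bond breaks and a carbon-carbon double bond becomes a single bond; the steps of its class, steps that start from two molecules, taken from a public data set and computed anew, all share this pattern of bonds between the same elements. Membership goes by the changing bonds and by which of them share an atom, not by what else the molecules bear; the largest member has 10 non-hydrogen atoms.

One molecule is trimethylamine, `C[N:3](C)[CH3:8]`. Its nitrogen, N3, carries three methyl groups, and C8 is the carbon of one of them, bonded to three hydrogens and to N3. The other molecule is an allene with an amino group on one end, `C=[C:2]=[CH:1]N`. Its three carbons stand in a chain joined by two double bonds. C2 is the middle carbon of that chain: it bears no hydrogen, and it has a double bond to C1 on one side and a double bond to a methylene end on the other. C1 bears one hydrogen and the amino group. At the saddle point, the reacting atoms C8, C2, C1 and N3 form a ring of four atoms. The product, `C=[C:2]([CH3:8])[CH:1](N)[N:3](C)C`, has a methyl group on C2, which also bears the methylene end through its double bond. C1 now carries the amino group and a dimethylamino group through N3, on a carbon with four single bonds.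

Both barriers count from the separated molecules, at B3LYP-D3(BJ)/def2-SVP in the gas phase, with geometries and harmonic frequencies of that level; in this class two molecules meet at the saddle point. At absolute zero the vibrations still hold energy, the zero-point energy; its change up to the saddle point corrects the electronic barrier. In electronic energy the barrier is 63.7 kcal/mol, with zero-point energy 64.4 kcal/mol: this step's correction comes to +0.7 kcal/mol. Four in five of 210 counted steps of the class show a correction from +0.3 kcal/mol to +1.9 kcal/mol, median +1.1 kcal/mol; this step's correction lies inside that range. With only the electronic barrier of a further step in hand: add 1.1 kcal/mol, keep 0.8 kcal/mol as margin; at least four of five counted steps lay inside. Tried on this step: 63.7 kcal/mol and 1.1 kcal/mol add up to 64.8 kcal/mol; the calculation gives 64.4 kcal/mol: 0.4 kcal/mol off, inside the margin.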